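The question is how high the barrier of this step is: `C[B:8](C)[O:7][CH:1]=[CH2:3].FC[CH:9]=[O:5]>>C[B:8](C)[O:5][C@@H:9](CF)[CH2:3][CH:1]=[O:7]`.

C3-C9 forms and B8-O5 forms, while O7-B8 breaks. Around them, C1-O7 rises to a double bond, C3-C1 drops to a single bond, and O5-C9 drops to a single bond. Boron starts on O7 and ends on O5, C3 ends joined to C9, which carries the fluoromethyl group, and C1 ends as an aldehyde carbon. As drawn, from left to right, this step is an aldol addition of a boron enolate to an aldehyde over a ring of six in which boron passes from the enolate's oxygen to the aldehyde's. At the saddle point the reacting atoms C3, C1, O7, B8, O5 and C9 form a ring of six atoms, in a chair.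

Several numbers can describe this one saddle point. How high does it stand in bare electronic energy? Where does it stand as each further term enters? And from where is it counted, from the separated molecules or from the complex of the two partners?

From here on, barriers are counted from the separated molecules; unless something else is named they are given in electronic energy, in the gas phase, at ωB97M-V/def2-TZVP//B3LYP-D3(BJ)/def2-SVP. For the bare electronic energy, the calculation gives a barrier of 3.0 kcal/mol in electronic energy above the separated molecules at ωB97M-V/def2-TZVP//B3LYP-D3(BJ)/def2-SVP in the gas phase.

Zero-point energy is the vibrational energy that a molecule keeps even in its lowest vibrational state. With that term included, the step has a barrier of 5.7 kcal/mol in electronic energy with zero-point energy above the separated molecules at ωB97M-V/def2-TZVP//B3LYP-D3(BJ)/def2-SVP in the gas phase. Enthalpy comes next, with a barrier of 4.3 kcal/mol in enthalpy above the separated molecules at ωB97M-V/def2-TZVP//B3LYP-D3(BJ)/def2-SVP in the gas phase. The harmonic free energy brings a barrier of 20.2 kcal/mol in free energy (harmonic, 1 atm) above the separated molecules at ωB97M-V/def2-TZVP//B3LYP-D3(BJ)/def2-SVP in the gas phase. The treatment of the low modes leads to a barrier of 20.0 kcal/mol in free energy (low modes after Grimme, 1 atm) above the separated molecules at ωB97M-V/def2-TZVP//B3LYP-D3(BJ)/def2-SVP in the gas phase. Back with the harmonic treatment, the change of standard state brings a barrier of 18.3 kcal/mol in free energy (harmonic, 1 M) above the separated molecules at ωB97M-V/def2-TZVP//B3LYP-D3(BJ)/def2-SVP in the gas phase. Keeping the Grimme treatment, the same change of standard state brings a barrier of 18.1 kcal/mol in free energy (low modes after Grimme, 1 M) above the separated molecules at ωB97M-V/def2-TZVP//B3LYP-D3(BJ)/def2-SVP in the gas phase.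

All of these began the count at the separated molecules. The two partners also form a complex, and this minimum is a second starting point. Counted from there, the step has a barrier of 7.4 kcal/mol in electronic energy above the complex of the two partners at ωB97M-V/def2-TZVP//B3LYP-D3(BJ)/def2-SVP in the gas phase. The same zero in free energy brings a barrier of 13.3 kcal/mol in free energy (harmonic, 1 M) above the complex of the two partners at ωB97M-V/def2-TZVP//B3LYP-D3(BJ)/def2-SVP in the gas phase. Counted from the complex of the two partners the barrier in electronic energy at B3LYP-D3(BJ)/def2-SVP in the gas phase is 6.2 kcal/mol higher than counted from the separated molecules. The depth of the complex is no sharp number here: in a double-zeta basis close partners borrow each other's basis functions, and that lowers both the complex and the transition state by a few kcal/mol against the separated molecules.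

What remains is where the step leads. The path closes with a -26.1 kcal/mol reaction energy in electronic energy between the minima at the two ends of the path at B3LYP-D3(BJ)/def2-SVP in the gas phase. The step has a -25.6 kcal/mol reaction energy in electronic energy between the minima at the two ends of the path at ωB97M-V/def2-TZVP//B3LYP-D3(BJ)/def2-SVP in the gas phase.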